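`O=[C:6]([N:1]=[N+:5]=[N-:8])[C:9]1(c2cccnc2)CC1`

The bond to be made is C9-N1, and the bonds to be broken are C9-C6 and N1-N5, as the labelled reaction shows: `O=[C:6]([N:1]=[N+:5]=[N-:8])[C:9]1(c2cccnc2)CC1>>[N:8]#[N:5].O=[C:6]=[N:1][C:9]1(c2cccnc2)CC1`. The step drawn here, read from left to right, is a Curtius rearrangement. The reactant, `O=[C:6]([N:1]=[N+:5]=[N-:8])[C:9]1(c2cccnc2)CC1`, is an acyl azide. Its carbonyl carbon C6 carries the oxygen, the azide nitrogen N1 and C9. The azide chain runs from N1 through N5 to N8, with a formal positive charge on N5 and a formal negative charge on N8, and N1-N5 and N5-N8 are both drawn as double bonds. C9 belongs to a three-membered carbocycle whose other two members are methylene carbons. It also bears a pyridine ring, attached through a ring carbon that is separated from the ring nitrogen by one further ring carbon. Two molecules stand on the product side. One is dinitrogen, `[N:8]#[N:5]`, built from N5 and N8, and here N5-N8 rises to a triple bond. The other is an isocyanate, `O=[C:6]=[N:1][C:9]1(c2cccnc2)CC1`, in which C6 has two partners, the oxygen and N1, and C6-N1 rises to a double bond. N1 is bonded there to C6 and C9. Both products are drawn with no formal charges. All energies are electronic energies in the gas phase; by reaction energy is meant the difference between the separate, relaxed molecules of the two sides; the two levels differ in how the energy is computed, not in the structures: the geometries are those of B3LYP-D3(BJ)/def2-SVP. This step's reaction energy is -40.5 kcal/mol at B3LYP-D3(BJ)/def2-SVP and -45.6 kcal/mol at B3LYP-D3(BJ)/def2-TZVP; the shift is -5.1 kcal/mol. Within the class, over 224 counted steps, the same change of level shifts the reaction energy by -4.8 kcal/mol in the median, by -5.4 kcal/mol to -4.5 kcal/mol in eight of ten; among those counted, this step lies inside that span. With a further step of this class in hand, its reaction energy at B3LYP-D3(BJ)/def2-SVP less 4.8 kcal/mol stands for the one at B3LYP-D3(BJ)/def2-TZVP; 0.6 kcal/mol is the margin, as far as that span reaches from the median; such a margin covers the move from one level to the other and says nothing of the error left at the second. On this step: -40.5 kcal/mol less 4.8 kcal/mol gives -45.3 kcal/mol; the calculation at B3LYP-D3(BJ)/def2-TZVP has -45.6 kcal/mol, 0.3 kcal/mol away, inside the margin.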